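Question: which bonds have to be made and broken in `CC(=O)O[C:1]1=[CH:6][CH2:8][S:2](=O)(=O)[C@@H:9]1C>>CC(=O)O/[C:1]([CH:6]=[CH2:8])=[CH:9]\C.O=[S:2]=O`, and how high is the barrier of this step?

The step drawn here, read from left to right, is a cheletropic loss of sulfur dioxide from a 3-sulfolene to a diene.

C8-S2 and C9-S2 have to break, and no bond forms between atoms that are unbonded in the reactant. The reactant is a five-membered ring of C1, C6, C8, S2 and C9, with a double bond between C1 and C6. S2 is the ring sulfur: it bears two oxo oxygens and is bonded to C8 and C9. C8 is a methylene carbon attached to C6. C9 is a stereocentre attached to C1, and it bears a methyl group and one hydrogen. C1 bears the oxygen of the acetate ester group, and C6 bears one hydrogen. C8-C6 rises to a double bond, C1-C9 rises to a double bond, and C6-C1 drops to a single bond. In the open-chain diene `[CH2:8]=[CH:6]/[C:1](=[CH:9]/C)OC(C)=O`, C8 is a terminal methylene carbon and C9 is a doubly bonded carbon that is no longer a stereocentre. S2 departs with its two oxygens as `O=S=O`.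

Gas phase, electronic energies, barriers from the reactant at its lowest located minimum; the geometries come from B3LYP-D3(BJ)/def2-SVP.

This step's barrier reads 18.4 kcal/mol at B3LYP/def2-SVP and 18.9 kcal/mol at B3LYP-D3(BJ)/def2-SVP, a move by +0.5 kcal/mol.

Among the 488 steps of its class computed alike the median move is 0.0 kcal/mol; between -1.0 kcal/mol and +1.1 kcal/mol lie eight of ten: this step lies inside that span.

In the median the class hardly moves, by 0.0 kcal/mol: what matters is the allowance; what carries over to a next step computed alike is the barrier at B3LYP/def2-SVP plus the class's median, with an allowance of 1.1 kcal/mol, as an estimate of the barrier at B3LYP-D3(BJ)/def2-SVP: of the steps counted, eight of ten or more bear that out.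

Left as it stands, this step's 18.4 kcal/mol at B3LYP/def2-SVP lies 0.5 kcal/mol from its barrier at B3LYP-D3(BJ)/def2-SVP; the sum with the median, 18.4 kcal/mol, is 0.5 kcal/mol off, within the allowance.

This step is itself among the 488 steps counted. With the geometries unchanged, a better level, ωB97M-V/def2-TZVP, gives this step a barrier of 32.4 kcal/mol.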